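Look at what sits on the reacting atoms in `CC(C)(C)c1cc[n:2][c:4]([N:8]=[N+:6]=[N-:3])c1>>CC(C)(C)c1cc[n:2]2[c:4](c1)[n:8][n:6][n:3]2`. The azide group hangs on C4, the ring carbon next to the ring nitrogen N2. N8 is the azide nitrogen joined to C4, N6 is the central one and N3 is the terminal one. A tert-butyl group stands on the ring carbon para to N2. What has to happen? N3 must reach N2, and the new N2-N3 bond forms. That closes a five-membered ring of N2, C4, N8, N6 and N3, fused to the pyridine ring.

As drawn, from left to right, this step is an azide-tetrazole ring closure.

What would you predict from the drawing alone? The forecaster reasoned that the lone pair of N2 would attack N3. It pictured the azide as linear, and it expected the bend toward N2 to cost energy. It reasoned that weak donation from the tert-butyl group would ease the attack a little. And the end point? The forecaster thought that the closed form would gain a new stable ring and shed the charge separation of the azide. It also reasoned that N2 would commit its lone pair to the new ring, at some cost to the pyridine ring. These effects should nearly cancel, and the tert-butyl group should tip the balance slightly. On balance the forecaster expected the closed form to lie below the azide.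

Now for numbers, and you need their convention. Barriers are counted from the reactant at its lowest located minimum; unless something else is named they are given in electronic energy, in the gas phase, at ωB97M-V/def2-TZVP//B3LYP-D3(BJ)/def2-SVP.

How high is the climb? The calculation gives a 20.4 kcal/mol barrier in electronic energy above the reactant at its lowest located minimum at ωB97M-V/def2-TZVP//B3LYP-D3(BJ)/def2-SVP in the gas phase.

The blind forecast of 24.0 kcal/mol for the barrier in electronic energy above the reactant at its lowest located minimum at ωB97M-V/def2-TZVP//B3LYP-D3(BJ)/def2-SVP in the gas phase came out 3.6 kcal/mol too high.

Is that the only number you could quote? Move along the kinds of energy, and next comes a 19.9 kcal/mol barrier in electronic energy with zero-point energy above the reactant at its lowest located minimum at ωB97M-V/def2-TZVP//B3LYP-D3(BJ)/def2-SVP in the gas phase.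

The enthalpy of activation is the enthalpy difference between the saddle point and the reactant: electronic energy with zero-point and thermal energy included. For this step you get a 19.3 kcal/mol barrier in enthalpy above the reactant at its lowest located minimum at ωB97M-V/def2-TZVP//B3LYP-D3(BJ)/def2-SVP in the gas phase.

Then the free energies. The harmonic treatment gives a 20.6 kcal/mol barrier in free energy (harmonic, 1 atm) above the reactant at its lowest located minimum at ωB97M-V/def2-TZVP//B3LYP-D3(BJ)/def2-SVP in the gas phase. Treating the low modes differently gives a 20.5 kcal/mol barrier in free energy (low modes after Grimme, 1 atm) above the reactant at its lowest located minimum at ωB97M-V/def2-TZVP//B3LYP-D3(BJ)/def2-SVP in the gas phase.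

What if you keep the geometries and change the method? The barrier in electronic energy above the reactant at its lowest located minimum in the gas phase, always with the saddle point and the minima on both sides as optimised at B3LYP-D3(BJ)/def2-SVP, comes to 20.9 kcal/mol at B3LYP-D3(BJ)/def2-SVP, 18.7 kcal/mol at B3LYP/6-31G(d), 21.3 kcal/mol at ωB97X-D/6-311+G(d,p), 22.2 kcal/mol at ωB97X-D/def2-TZVP and 20.4 kcal/mol at ωB97M-V/def2-TZVP.

And a surrounding continuum? Going from the gas phase to the SMD (solvation model based on density) continuum model of toluene at B3LYP-D3(BJ)/def2-SVP, in electronic energy, lowers the barrier, counted from the reactant at its lowest located minimum, by 1.5 kcal/mol. Then, going from the gas phase to the SMD (solvation model based on density) continuum model of acetonitrile at B3LYP-D3(BJ)/def2-SVP, in electronic energy, lowers the barrier, counted from the reactant at its lowest located minimum, by 2.4 kcal/mol.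

Where does the step lead? The path ends with a reaction energy of -3.7 kcal/mol in electronic energy between the minima at the two ends of the path at ωB97M-V/def2-TZVP//B3LYP-D3(BJ)/def2-SVP in the gas phase. The step has a reaction energy of -4.9 kcal/mol in electronic energy between the separate, relaxed molecules of the two sides at ωB97M-V/def2-TZVP//B3LYP-D3(BJ)/def2-SVP in the gas phase.

The blind forecast of -4.0 kcal/mol for the reaction energy in electronic energy between the separate, relaxed molecules of the two sides at ωB97M-V/def2-TZVP//B3LYP-D3(BJ)/def2-SVP in the gas phase came out 0.9 kcal/mol too high, which counts as a hit.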